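What changes in this step, and how high is its barrier?

Begin with the groups that sit on the reacting atoms, as drawn in `Fc1cccc([C@@H:9]([C:7]#[CH:2])[O:6][CH:5]=[CH2:1])c1>>Fc1cccc([CH:9]=[C:7]=[CH:2][CH2:1][CH:5]=[O:6])c1`. As drawn, from left to right, this step is a propargyl Claisen-type [3,3]-sigmatropic rearrangement to an allene.

The reactant is an ether, and its oxygen, O6, joins two carbon fragments. On one side stands a vinyl group: C5 bears one hydrogen and is double-bonded to C1, a methylene end. On the other side stands C9, the stereocentre of the molecule. C9 bears one hydrogen, a phenyl ring with a fluorine in the meta position, and an ethynyl group. In that ethynyl group C7 is triple-bonded to C2, and C2 bears the terminal hydrogen. The fluorine stands on a ring carbon, outside the reacting atoms.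

Now read the chain from end to end: C1, C5, O6, C9, C7, C2. Its two ends, C1 and C2, are the atoms that meet. C1-C2 forms, a new carbon-carbon bond between the methylene end and the alkyne end. O6-C9 breaks, and the ether is gone. C5-O6 rises to a double bond, and C1-C5 drops to a single bond. C9-C7 rises to a double bond, and C7-C2 drops to a double bond. At the saddle point these reacting atoms form a ring of six atoms.

The product is new at both ends of the chain: C5 now bears an aldehyde oxygen, C1 is a methylene between C5 and C2, and C2, C7 and C9 make up the allene, with the fluorinated ring and one hydrogen on C9.

Both barriers are electronic energies in the gas phase, counted from the reactant at its lowest located minimum, on geometries from B3LYP-D3(BJ)/def2-SVP. This step's barrier is 24.0 kcal/mol at B3LYP-D3(BJ)/def2-SVP and 22.3 kcal/mol at B3LYP-D3(BJ)/def2-TZVP: it moves by -1.7 kcal/mol. Over 112 steps of the class, computed alike, that change has a median of -1.1 kcal/mol; its middle eight tenths run from -1.8 kcal/mol to +0.3 kcal/mol: this step lies inside that span. In eight of ten or more of these steps the class's median, added to the barrier at B3LYP-D3(BJ)/def2-SVP, gave the barrier at B3LYP-D3(BJ)/def2-TZVP to within 1.4 kcal/mol: on a next step of the class computed alike allow for that much. This step's own sum, 22.9 kcal/mol, misses its barrier at B3LYP-D3(BJ)/def2-TZVP by 0.6 kcal/mol: within the allowance; with nothing added the two barriers lie 1.7 kcal/mol apart; this step is itself among the 112 steps counted.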